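`C=C/[CH:4]=[CH:7]\[CH:6]=[CH:3]/[CH2:5]c1ccco1>>C=C[CH2:4]/[CH:7]=[CH:6]\[CH:3]=[CH:5]\c1ccco1`

`C=C/[CH:4]=[CH:7]\[CH:6]=[CH:3]/[CH2:5]c1ccc(F)cc1>>C=C[CH2:4]/[CH:7]=[CH:6]\[CH:3]=[CH:5]\c1ccc(F)cc1`

Taken from left to right as drawn, the one reaction is a [1,5]-sigmatropic hydrogen shift and so is the other.

Common to the 2-furyl member and the 4-fluorophenyl member are the five-carbon chain C5, C3, C6, C7, C4 and the vinyl group on C4. On the left-hand side of each reaction stands an open-chain triene in which C5 is a methylene carbon that holds H5 and the ring group. On the right-hand side stands an open-chain isomer in which C4 is the methylene carbon and holds the former H5, and C5 keeps one hydrogen and the ring group. The right-hand side has the H5-C4 bond, which the left-hand side lacks, and H5-C5 is gone. C5-C3 rises to a double bond, and so does C6-C7; C3-C6 drops to a single bond, and so does C7-C4. The one group changed is the ring: a 2-furyl group in the 2-furyl member, a 4-fluorophenyl group in the 4-fluorophenyl member. On both sides it sits directly on C5, an atom whose bonds change. In the 2-furyl group, the ring oxygen is next to the carbon that bears the chain; in the 4-fluorophenyl group, the fluorine stands further off, para to the chain.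

A reaction energy is, for both members, the difference between the reactant and the product, each at its lowest located minimum, left-hand side subtracted from right-hand side; structures are not part of the comparison: reactants and products are those optimised at B3LYP-D3(BJ)/def2-SVP for both levels; lower means more negative or less positive, and a lower member is named only where the two differ by more than 1.0 kcal/mol; neither the kind of energy nor the medium changes: each number is an electronic reaction energy in the gas phase.

At M06-2X/def2-TZVP the reaction energy of the 2-furyl member is -1.2 kcal/mol and that of the 4-fluorophenyl member 0.5 kcal/mol; the 2-furyl member's reaction energy is the lower of the two, by 1.7 kcal/mol.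

At ωB97M-V/def2-TZVP the 2-furyl member shows a reaction energy of -0.9 kcal/mol, the 4-fluorophenyl member one of 0.5 kcal/mol; the difference comes to 1.4 kcal/mol, and the lower value belongs to the 2-furyl member.

The 4-fluorophenyl member's reaction energy less the 2-furyl member's equals the energy of an exchange on paper, in which the 4-fluorophenyl member's reaction runs forwards and the 2-furyl member's backwards.

The step from M06-2X/def2-TZVP to ωB97M-V/def2-TZVP changes the reaction energy of the 2-furyl member by +0.3 kcal/mol and that of the 4-fluorophenyl member by 0.0 kcal/mol; the difference reads +1.7 kcal/mol at M06-2X/def2-TZVP and +1.4 kcal/mol at ωB97M-V/def2-TZVP and so changes by 0.3 kcal/mol.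

The count for this class covers 146 pairs built from 105 reactions: 0.2 kcal/mol is the median size of a difference's change, 0.6 kcal/mol that of a reaction energy's shift; in eight pairs out of ten the change is 0.6 kcal/mol or less; ranking is possible at M06-2X/def2-TZVP for 65 pairs: at ωB97M-V/def2-TZVP the ranking comes out the same in 63, opposite in none, too close to call in 2; that count includes this pair.

For a pair of the class that was not counted, carry the difference at M06-2X/def2-TZVP over unchanged; eight times out of ten the difference at ωB97M-V/def2-TZVP lies within 0.6 kcal/mol of that; of the 65 ranked pairs the ranking survives in 63; for a single reaction energy the median shift is 0.6 kcal/mol, two times the difference's 0.2 kcal/mol or more; what is measured is the change of level, not the error of either level.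

This pair's own difference changes by 0.3 kcal/mol between the two settings, within the rule's 0.6 kcal/mol; the ranking is the same both times: the 2-furyl member lies lower at M06-2X/def2-TZVP and at ωB97M-V/def2-TZVP.

How often such an estimate holds was counted on some computed cases of the class; for further cases it may hold less often.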